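Bonds to sort out in `[CH:3]#[N+:4][NH-:6].CO[C@@H](C)[CH:5]=[O:7]>>CO[C@@H](C)[C@@H:5]1[NH:6][N:4]=[CH:3][O:7]1`: C3-O7 forms, N6-C5 forms, and no pair of atoms loses its connection outright. C3-N4 drops to a double bond, from the triple bond drawn in the left-hand molecule. O7-C5 drops to a single bond. N4-N6 is drawn as a single bond on both sides of the arrow.

Now the molecules, one at a time. `[CH:3]#[N+:4][NH-:6]` is a chain of three heavy atoms and nothing else: C3 carries one hydrogen and is triply bonded to N4, N4 carries the formal positive charge, and N6 at the far end carries the formal negative charge and one hydrogen. `CO[C@@H](C)[CH:5]=[O:7]` is an aldehyde: C5 carries one hydrogen and is doubly bonded to O7. Next to C5 stands a stereocentre, an unlabelled carbon bearing a methoxy group, a methyl group and a hydrogen. `CO[C@@H](C)[C@@H:5]1[NH:6][N:4]=[CH:3][O:7]1` is the product, drawn with no formal charges. Its five-membered ring runs C5, N6, N4, C3, O7 and back to C5, and the one double bond of that ring lies between C3 and N4.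

As drawn, from left to right, this step is a 1,3-dipolar cycloaddition of a nitrile imine to a carbonyl group.

Writing the step out atom by atom: the carbon end of the nitrile imine, C3, ends up bonded to the carbonyl oxygen O7, and the nitrogen end, N6, ends up bonded to the carbonyl carbon C5. The middle atom, N4, takes part in neither new bond and stays between C3 and N6. Each hydrogen of the nitrile imine stays where it was, one on C3 and one on N6, and N4 bears none. O7 bears nothing beyond C5. All the substitution at or next to the reacting atoms is on the aldehyde side: C5 holds its hydrogen and the side chain, with the methoxy group and the methyl group on the carbon right next to C5. That neighbouring stereocentre is drawn with its configuration on both sides of the arrow. C5 itself is a stereocentre only in the product. At the saddle point the reacting atoms C3, N4, N6, C5 and O7 form a ring of five atoms.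

At B3LYP-D3(BJ)/def2-SVP in the gas phase: electronic energies, counted from the complex of the two partners; a bond's progress is the share made of its change in Wiberg bond order between the path's two ends. The barrier comes to 11.0 kcal/mol, the reaction energy to -45.5 kcal/mol. The saddle point in numbers: C3-O7 2.13 Å (bond order 0.24) and N6-C5 2.14 Å (bond order 0.33). At the saddle point the two forming bonds have come 27% of their way on the mean; its class, 54 steps computed alike, has a median of 26%, with eight of ten from 25% to 29%: this step lies inside that span. Cut in two at their median reaction energy, -42.9 kcal/mol, these steps stand so: the more downhill half has its saddle points at a median of 26%, the other half at 27%: within a point of each other: in this class the two halves do not part; this step is of the more downhill half. Three classes, computed alike and ordered by their median reaction energies, each with that median and, behind it, the median of how far the bonds have come at its saddle points: this step's class, 54 steps: -42.9 kcal/mol, 26%; a transfer of two hydrogens from formic acid to a carbonyl group, drawn as one step, 131 steps: -17.1 kcal/mol, 42%; a [1,5]-sigmatropic hydrogen shift, 624 steps: -1.7 kcal/mol, 49%. In this step's class the bonds have come within 3 points of the class's median in eight of ten or more of the steps: so much to allow for on a next step of the class.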